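The groups next to the reacting atoms can be read off the reaction as drawn, `COC(=O)C[C:5]#[N+:1][S-:9].NC(=O)[CH:8]=[CH2:2]>>COC(=O)C[C:5]1=[N:1][S:9][CH2:2][C@H:8]1C(N)=O`. As drawn, from left to right, this step is a 1,3-dipolar cycloaddition of a nitrile sulfide to an alkene. The nitrile sulfide offers a chain of three reacting atoms, C5, N1 and S9. C5 is joined to N1 by a triple bond, N1 carries the formal positive charge, and S9, the terminal atom, carries the formal negative charge. On C5 stands a methylene group, and that methylene group bears a methyl ester, so the carbonyl carbon of the ester lies two bonds from C5 and stands outside the reacting chain. S9 bears no substituent; the sulfur is bonded to N1 alone. The alkene supplies the two other reacting atoms, C8 and C2, joined by a double bond. C8 bears one hydrogen and a primary amide group, attached through its carbonyl carbon. C2 is the unsubstituted methylene end and bears two hydrogens. The labels pair the termini of the two molecules: C5 is joined to C8, the carbon with the amide group, and S9 to C2, the methylene end. Two bonds form, C5-C8 and S9-C2, and no bond breaks. C5-N1, a triple bond as drawn, stands as a double bond in the product, and C8-C2 drops to a single bond. The product is a neutral five-membered ring of C5, N1, S9, C2 and C8. In it C5 holds the double bond to N1 and keeps the side chain with the ester, S9 is bonded to N1 and C2, and C8 is a stereocentre, drawn in a single configuration, bearing the amide group and one hydrogen. Barriers from the complex of the two partners, in electronic energy, in the gas phase, on geometries optimised at B3LYP-D3(BJ)/def2-SVP. Counted from the separated molecules this step's barrier at B3LYP/def2-SVP is 6.2 kcal/mol: the two first bind to a complex 5.2 kcal/mol below them, and it is from that complex that the climb to the saddle point starts; so the barriers here count from it. The depth of the complex is no sharp number here: in a double-zeta basis close partners borrow each other's basis functions, and that lowers both the complex and the transition state by a few kcal/mol against the separated molecules. The barrier of this step: 11.4 kcal/mol at B3LYP/def2-SVP; 9.5 kcal/mol at B3LYP-D3(BJ)/def2-SVP; the move, -1.9 kcal/mol. Over 667 steps of the class, computed alike, that change has a median of -2.7 kcal/mol; its middle eight tenths run from -3.8 kcal/mol to -1.2 kcal/mol: this step lies inside that span. For a next step of this class computed alike: add the class's median to the barrier at B3LYP/def2-SVP and allow for 1.5 kcal/mol: in eight of ten or more of these steps the sum lay that near the barrier at B3LYP-D3(BJ)/def2-SVP. For this step the sum is 8.7 kcal/mol and the barrier at B3LYP-D3(BJ)/def2-SVP 9.5 kcal/mol: 0.8 kcal/mol apart, within the allowance; with nothing added the two barriers lie 1.9 kcal/mol apart; this step is one of the 667 steps counted.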